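Question: which bonds are made and broken in the step `CC(C)(C)[S@:7](=[O:9])[S:8][CH2:6]c1ccco1>>CC(C)(C)[S:7][OH:9].c1coc([CH:6]=[S:8])c1`, and what do its two sides come to in the calculation, for this step and for a further one of its class?

H6-O9 has to be made, and H6-C6 and S8-S7 have to be broken. As drawn, from left to right, this step is a syn elimination of a thiosulfinate over five centres, giving a thiocarbonyl compound and a sulfenic acid.

On the left stands one molecule, the thiosulfinate `CC(C)(C)[S@:7](=[O:9])[S:8][CH2:6]c1ccco1`. Its S7 carries the tert-butyl group, a double bond to the oxygen O9 and a single bond to S8, and it is drawn with a defined configuration. S8 links S7 to the methylene carbon C6, which bears H6, a second hydrogen and a furan ring, joined through the ring carbon next to the ring oxygen. On the right stand two molecules. The sulfenic acid `CC(C)(C)[S:7][OH:9]` has the tert-butyl group on S7, a single bond from S7 to O9, and the former H6 on O9. The thiocarbonyl compound `[S:8]=[CH:6]c1ccco1` has the furan ring and one hydrogen on C6, with S8 as its only other partner. H6 passes from C6 to O9, and the reacting atoms H6, C6, S8, S7 and O9 form a ring of five atoms at the transition state. S7-O9 drops to a single bond. C6-S8 rises to a double bond.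

The two levels differ in how the energy is computed, not in the structures: the geometries are those of B3LYP-D3(BJ)/def2-SVP; the energies are electronic, in the gas phase; each reaction energy is taken between the separate, relaxed molecules of the two sides. This step's reaction energy reads 11.5 kcal/mol at B3LYP-D3(BJ)/def2-SVP and 17.3 kcal/mol at ωB97M-V/def2-TZVP: the reaction energy shifts by +5.8 kcal/mol. For this class (96 counted steps), the same change of level shifts the reaction energy by +4.5 kcal/mol in the median, by +2.8 kcal/mol to +6.2 kcal/mol in eight of ten; among those counted, this step lies inside that span. Given a further step of the class, the reaction energy at ωB97M-V/def2-TZVP is estimated as the one at B3LYP-D3(BJ)/def2-SVP plus 4.5 kcal/mol, allowing 1.7 kcal/mol (how far that span reaches from its median); that margin is on the change of level alone. Worked on this step, 11.5 kcal/mol plus 4.5 kcal/mol makes 16.0 kcal/mol, where ωB97M-V/def2-TZVP gives 17.3 kcal/mol, a gap of 1.3 kcal/mol, inside the margin; the rule aside, 5.8 kcal/mol separates the value at B3LYP-D3(BJ)/def2-SVP from the value at ωB97M-V/def2-TZVP.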